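What could a forecaster see here, and what stayed hidden? It saw the structures, the bonds that change, the level and the medium, and it saw no number from the calculation. The reaction as drawn is `N[NH:1][C:4](=O)[N:6]=[CH2:2]>>N[NH:1][CH2:2][N:6]=[C:4]=O`. On the left, N1 carries an amino group and is bonded to the carbonyl carbon C4; C4 is bonded to N6, and N6 is double-bonded to the methylene carbon C2. On the right, N1 stands on C2, and C4 keeps its oxygen. N1-C4 breaks, N1-C2 forms, C2-N6 drops to a single bond and C4-N6 rises to a double bond. The drawing leaves three things open: how high the barrier stands, how long the two partial bonds are at the transition state, and where that point lies along the path.

The forecaster reasoned that N1 would shift across a three-atom unit through a four-membered ring of N1, C4, N6 and C2, with N1 bridging both carbons. It judged such a shift orbitally awkward and expected that to cost energy. The forecaster argued that the reactant would also give up its amide-type conjugation. The forecaster thought N1 a good nucleophile and C2 an electrophilic carbon; it reasoned that the new bond would grow as an intramolecular addition while the bond to C4 loosened. The forecaster expected the departing fragment to be a comfortable leaving group, and it judged that these features should soften the barrier somewhat. The forecaster concluded that both partial bonds should be clearly stretched and that the transition state should stand near the middle of the path.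

Before any height can be weighed, its terms have to be fixed: unless something else is named, an energy here is an electronic energy at M06-2X/def2-TZVP on geometries from B3LYP-D3(BJ)/def2-SVP in the gas phase, and a barrier is counted from the minimum at the reactant end of the path. Does anything stand between the two ends of the path? The path runs in one stage. How do those two ends compare? Between them the calculation places a 2.3 kcal/mol reaction energy in electronic energy between the minima at the two ends of the path at M06-2X/def2-TZVP//B3LYP-D3(BJ)/def2-SVP in the gas phase. And the climb itself? The computed profile has a barrier of 49.6 kcal/mol in electronic energy above the minimum at the reactant end of the path at M06-2X/def2-TZVP//B3LYP-D3(BJ)/def2-SVP in the gas phase. The blind forecast of 38.0 kcal/mol for the barrier in electronic energy above the minimum at the reactant end of the path at M06-2X/def2-TZVP//B3LYP-D3(BJ)/def2-SVP in the gas phase was 11.6 kcal/mol too low.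

Next, the geometry of the saddle point, one bond at a time. For the forming bond, the optimised structures have an N1-C2 distance of 1.44 Å at the product end of the path and an N1-C2 distance of 1.92 Å at the transition state. The forecast of 1.90 Å for N1-C2 was 0.02 Å too short, which counts as a hit. The breaking bond needs the same two questions, where it starts and where it stands at the saddle point: the path opens with an N1-C4 distance of 1.36 Å at the reactant end of the path and comes to an N1-C4 distance of 1.57 Å at the transition state. The forecast of 1.80 Å for N1-C4 was 0.23 Å too long.

Lengths are one measure; what do the electrons do? By bond order is meant the Wiberg bond order in the IAO basis, by charge the IAO charge, at B3LYP-D3(BJ)/def2-SVP. At the saddle point the calculation has an N1-C2 bond order of 0.55 at the transition state and an N1-C4 bond order of 0.78. The two bonds at N6 carry a C2-N6 bond order of 1.34 and a C4-N6 bond order of 1.35. What of the atoms themselves? C2 goes from a charge of -0.05 e on C2 at the reactant end of the path to a charge of 0.02 e on C2 at the transition state. C4 goes from a charge of 0.47 e on C4 at the reactant end of the path to a charge of 0.45 e on C4 at the transition state. N1 goes from a charge of -0.22 e on N1 at the reactant end of the path to a charge of -0.20 e on N1 at the transition state.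

How far along are the two bonds that are made and broken? N1-C2 has made 51% of its change in bond order, and N1-C4 has made 36% of its change in bond order. On average the two forming and breaking bonds stand at 43% of their change in bond order. That leaves the place of the saddle point on the path: the blind forecast that the transition state would be central holds: the transition state is central.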